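`COc1cccc([C@H:11]2[CH:10]=[CH:6][CH2:3][CH:4]=[CH:8]2)c1`

Let us write down what has to happen to the bonds. H11-H3 forms, H11-C11 breaks and C3-H3 breaks: one new bond, two lost. H11 leaves C11, H3 leaves C3, and the two hydrogens go off as one molecule.

Here is the reactant on the board, with its labels: `COc1cccc([C@H:11]2[CH:10]=[CH:6][CH2:3][CH:4]=[CH:8]2)c1`. The ring that reacts has six members. Reading round it we meet C11, C10, C6, C3, C4, C8, and then C11 again. C11 carries H11 and also the second ring, the one with the methoxy group. C3 is the methylene carbon of the reacting ring, and H3 is one of its two hydrogens. Between C11 and C3 lie C10 and C6 on one side, C8 and C4 on the other, so the two carbons that give up hydrogen stand opposite each other in the ring.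

On the right of the arrow stand the arene `COc1cccc(-c2ccccc2)c1` and dihydrogen `[H][H]`.

As drawn, from left to right, this step is a loss of dihydrogen from a cyclohexa-1,4-diene to an arene.

The ring has to change as well. The four ring bonds C11-C10, C11-C8, C6-C3 and C3-C4 are drawn single in the reactant and gain double-bond character. C10-C6 and C4-C8 are the two drawn double bonds of the reactant, and they become ring bonds of the arene. The ring with the methoxy group has none of its bonds on our list.

That leaves three questions for the calculation. How high is the barrier between these two ends? Where along the path does the transition state lie? And do H11-C11 and C3-H3 change together, or one after the other?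

Before any energy goes on the board, we fix our bookkeeping: energies are given in electronic energy at B3LYP-D3(BJ)/def2-SVP in the gas phase, unless something else is named, and a barrier is counted from the minimum at the reactant end of the path. For the bonds, by bond order is meant the Wiberg bond order in the IAO basis.

Now we go along the path from the reactant end. Our opening stop takes in the three bonds that meet at H11 and H3: 26% into the stretch of the path in which the bonds change, the electronic energy at B3LYP-D3(BJ)/def2-SVP in the gas phase stands at 41.8 kcal/mol above the minimum at the reactant end of the path; H11-H3 is 1.20 Å long (bond order 0.23), H11-C11 is 1.40 Å long (0.62), C3-H3 is 1.35 Å long (0.65).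

Next we look for the saddle point and its place on the path. The transition state lies at 36% of the stretch of the path in which the bonds change, and judged by how far the bond changes have come, the transition state is central.

Its height is the next thing to write down. The climb to the saddle point comes out as a barrier in electronic energy above the minimum at the reactant end of the path at B3LYP-D3(BJ)/def2-SVP in the gas phase that comes to 44.9 kcal/mol. Beside it we write a barrier in electronic energy above the minimum at the reactant end of the path at ωB97M-V/def2-TZVP//B3LYP-D3(BJ)/def2-SVP in the gas phase that comes to 48.3 kcal/mol.

What about the two bonds to hydrogen that have to break? Do they go as a pair, or does one of them run ahead of the other? Along the path H11-C11 and C3-H3 change together, and H11-C11 and C3-H3 are about equally far along at the transition state.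

We turn now to the stretch beyond the saddle point, and we read the same three bonds again: 95% into the stretch of the path in which the bonds change, the electronic energy at B3LYP-D3(BJ)/def2-SVP in the gas phase stands at 19.4 kcal/mol above the minimum at the reactant end of the path; H11-H3 is 0.77 Å long (bond order 0.93), H11-C11 is 2.08 Å long (0.05), C3-H3 is 2.06 Å long (0.05).

At 95% of that stretch the path is not yet at its end: the energy there lies 26.0 kcal/mol above the minimum at the product end of the path. The calculation gives a reaction energy of -6.6 kcal/mol in electronic energy between the minima at the two ends of the path at B3LYP-D3(BJ)/def2-SVP in the gas phase.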